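Student: In `C[C:2]1(O)CC(N)[C:5]1=O.[CH4:8]>>C[CH:2](O)CC(N)[C:5](=O)[CH3:8]`, C2-H8 and C8-C5 form and C8-H8 and C2-C5 break; how far does the barrier of this step depend on which of two kinds of calculation I use, and what do I allow for on a next step of its kind?

Tutor: The class of this step gathers steps that start from two molecules, drawn from a public data set and recomputed alike, in each of which, as here, a carbon-carbon bond forms, a carbon-hydrogen bond forms, a carbon-carbon bond breaks and a carbon-hydrogen bond breaks. Of a structure only the changing bonds, and which of them have an atom in common, decide on membership; 10 non-hydrogen atoms is the largest member's size.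

Take the molecules in turn. The ketone `C[C:2]1(O)CC(N)[C:5]1=O` is a cyclobutanone, with a ring of four carbons. C2 carries a hydroxyl group and a methyl group. C5, its neighbour in the ring, is the carbonyl carbon. The ring carbon on the other side of C5 carries an amino group, and a methylene group links that carbon back to C2. The partner, `[CH4:8]`, is methane: C8 is its carbon and H8 one of its hydrogens. C2-C5 is a bond of the ring, so the ring opens when it breaks. At the saddle point the reacting atoms C2, C5, C8 and H8 form a ring of four atoms. The product `[CH3:8][C:5](=O)C(N)C[CH:2](C)O` is an open chain: C5 is a ketone carbon bearing C8 as its methyl group, and C2, now a secondary alcohol carbon, bears the former H8.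

The geometries come from B3LYP-D3(BJ)/def2-SVP; the barriers, electronic energies in the gas phase, count from the separated molecules. From M06-2X/def2-TZVP to ωB97M-V/def2-TZVP this step's barrier goes from 74.9 kcal/mol to 76.4 kcal/mol: by +1.5 kcal/mol. Over 86 steps of the class, computed alike, that change has a median of +1.5 kcal/mol; its middle eight tenths run from +0.8 kcal/mol to +1.9 kcal/mol: this step lies inside that span. Take the barrier at M06-2X/def2-TZVP of a next step computed alike and add the median of its class; the barrier at ωB97M-V/def2-TZVP should lie within 0.7 kcal/mol of that: it held in eight of ten or more of these steps. Left as it stands, this step's 74.9 kcal/mol at M06-2X/def2-TZVP lies 1.5 kcal/mol from its barrier at ωB97M-V/def2-TZVP; once the median is added the distance is 0.0 kcal/mol (the sum: 76.4 kcal/mol): within the allowance. The 86 steps counted include this step.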